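`C/[CH:9]=[CH:7]/[CH:1]=[CH2:2].COC[CH:4]=[S:8]`

Question: what does exchanging the methoxymethyl group on C4 for an oxazol-2-yl group do to the barrier and to the transition state of this ring closure?

Answer. The methoxymethyl member is `C/[CH:9]=[CH:7]/[CH:1]=[CH2:2].COC[CH:4]=[S:8]>>COC[C@@H:4]1[CH2:2][CH:1]=[CH:7][C@@H:9](C)[S:8]1`, and the oxazol-2-yl member takes the same diene `[CH2:2]=[CH:1]/[CH:7]=[CH:9]/C` with `c1coc([CH:4]=[S:8])n1` as its partner. In both members C2, the methylene end of the diene, bonds to C4, and C9, the carbon that bears the methyl group, bonds to S8. Two bonds form, C2-C4 and C9-S8, and a ring of six atoms closes. C4-S8 drops to a single bond, C1-C7 rises to a double bond, and C2-C1 and C7-C9 drop to single bonds. The varied group stands directly on C4, an atom that gains a bond, and one atom away from S8, the other end of the carbon-sulfur double bond. Nothing else differs between the two reactions.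

How high is the barrier with each group? How far have the forming bonds come at each transition state, and how evenly? What charge sits on C4 and on its neighbour S8?

The setting, unless another is named: electronic energy, ωB97M-V/def2-TZVP//B3LYP-D3(BJ)/def2-SVP, the gas phase, with a barrier measured from the separated molecules. In the calculation, going from the oxazol-2-yl member to the methoxymethyl member raises the barrier in electronic energy above the separated molecules at ωB97M-V/def2-TZVP//B3LYP-D3(BJ)/def2-SVP in the gas phase by 2.1 kcal/mol, from 6.5 kcal/mol to 8.6 kcal/mol. Beside this stands a second comparison of the two members: the barrier in electronic energy above the separated molecules at B3LYP-D3(BJ)/def2-SVP in the gas phase for the oxazol-2-yl member, 1.8 kcal/mol, and that for the methoxymethyl member, 2.1 kcal/mol, are about the same.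

Now the two transition states: in each, the reacting atoms form a ring of six atoms, and the arrangement is exo. Bond orders are Wiberg bond orders in the IAO basis and charges are IAO charges, at B3LYP-D3(BJ)/def2-SVP. The transition state is early in both members.

How far have the two new bonds come? The mean share of their change in bond order that the two forming bonds have made at the transition state of the methoxymethyl member, 28%, is smaller than that at the transition state of the oxazol-2-yl member, 35%. And how evenly do they change? The synchronicity at the transition state of the methoxymethyl member, 0.91, is larger than that at the transition state of the oxazol-2-yl member, 0.85.

C4 carries the group, and its charge comes next. At this carbon, the charge on C4 at the transition state of the oxazol-2-yl member, -0.28 e, is more negative than that at the transition state of the methoxymethyl member, -0.23 e. At its neighbour, the charge on S8 at the transition state of the oxazol-2-yl member, 0.00 e, is more positive than that at the transition state of the methoxymethyl member, -0.10 e. On the diene's ends, the two members are about the same in the charge on C2 and the charge on C9, all at the transition state. At the close of the step stands the finished ring, and the reaction energy in electronic energy between the separate, relaxed molecules of the two sides at ωB97M-V/def2-TZVP//B3LYP-D3(BJ)/def2-SVP in the gas phase for the methoxymethyl member, -44.2 kcal/mol, is lower than that for the oxazol-2-yl member, -42.0 kcal/mol.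

Does the charge on S8 go along with the barrier here?

In this pair the lower barrier in electronic energy above the separated molecules at ωB97M-V/def2-TZVP//B3LYP-D3(BJ)/def2-SVP in the gas phase goes with the less negative charge on S8 at the transition state.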